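Question: what does this step do to its two reactants, and how high is its barrier?

Answer: in `CCOC(=O)[C:7]#[N+:4][S-:3]` the reacting atoms form the chain C7, N4, S3. C7 carries the ethyl ester group through the carbonyl carbon and is triply bonded to N4, N4 bears a formal positive charge, and the terminal S3 bears a formal negative charge. In `C[C:2](C)=[CH:6]OC(F)(F)F` the reacting atoms are the two ends of a carbon-carbon double bond, C2 and C6. C2 carries two methyl groups and no hydrogen; C6 carries one hydrogen and the oxygen of the trifluoromethoxy group.

Each molecule therefore presents two end atoms: C7 and S3 on one side, C6 and C2 on the other. The drawn product is `CCOC(=O)[C:7]1=[N:4][S:3][C:2](C)(C)[C@@H:6]1OC(F)(F)F`. Its ring has five members, three from the ester-bearing reactant and two from the other reactant, and it is closed by joining C7 to C6 and S3 to C2. The sulfur end of the chain thus ends up on the carbon with the two methyl groups, and the ester-bearing end on the carbon with the trifluoromethoxy group. Neighbours can be counted atom by atom: C7 has two neighbours in the reactant and three in the product, S3 has one and then two, and C2 and C6 each have three and then four. The formal charges on N4 and S3 are absent from the product, where N4 is a neutral ring nitrogen doubly bonded to C7 and singly bonded to S3. C6 is a stereocentre in the product, with hydrogen, the trifluoromethoxy oxygen, C2 and C7 around it.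

No structure was relaxed in a solvent: each number there rests on single points at the gas-phase geometries and is set against the gas phase; energies are electronic, at B3LYP-D3(BJ)/def2-SVP, the barrier counted from the complex of the two partners; 0.5 kcal/mol or less counts as about the same. For this ring closure the calculation gives a barrier of 13.5 kcal/mol in the gas phase. In acetonitrile the conductor-like model lowers the barrier by 0.7 kcal/mol and SMD lowers it by 0.7 kcal/mol. In toluene the conductor-like model lowers the barrier by 0.3 kcal/mol and SMD leaves it unchanged to the tenth of a kcal/mol: both count as about the same as in the gas phase. Between the two solvents in the conductor-like model the barrier differs by 0.4 kcal/mol, which counts as about the same. Charges are IAO charges. The labelled atoms are, as drawn, the ester-bearing carbon C7, the nitrogen N4, the sulfur S3, the carbon C2 with its two methyl groups and the oxygen-bearing carbon C6: C7-C6 and S3-C2 form as new bonds, C7-N4 drops from a triple to a double bond, and C6-C2 drops to a single bond. At the transition state the labelled atoms bear about as much charge, signs aside, as at the reactant end of the path. Of every 100 steps computed alike whose labelled atoms bear about as much charge, signs aside, at the transition state, acetonitrile in the conductor-like model lowers the barrier in 46, leaves it about the same in 36 and raises it in 18: this step is one of the 46 with the lower barrier; in SMD acetonitrile lowers this step's barrier.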